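Could you walk me through what this step does to its two molecules, atom by atom?

Gladly, and we begin with the groups at the reacting atoms, which the labels in the drawn reaction let you find: `C[C:7](=[O:6])[C:9](c1ccccn1)=[C:4]=[O:10].C[C:2]#[CH:5]>>C[c:7]1[o:6][cH:5][c:2](C)[c:4](=[O:10])[c:9]1-c1ccccn1`.

The step drawn here, read from left to right, is a [4+2] cycloaddition of an alpha-oxoketene with an alkyne to a 4H-pyran-4-one.

The ketene partner is built around C9, which bears an acetyl group, a pyridine ring joined through the carbon next to its nitrogen, and the ketene unit, in which C9 is doubly bonded to C4 and C4 is doubly bonded to O10. The acetyl group consists of C7, its oxygen O6 and a methyl group on C7. C4 carries nothing beyond C9 and O10. The other molecule is a three-carbon alkyne: C5 carries a hydrogen, C2 carries a methyl group, and a triple bond joins them.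

The right side holds one molecule, whose central ring has six members, one of them oxygen. The ring atoms in sequence are O6, C5, C2, C4, C9 and C7. C4 bears O10 as a carbonyl oxygen, across the ring from O6.

Two bonds are new on the product side. O6-C5 joins the acetyl oxygen to the hydrogen-bearing alkyne carbon, and C4-C2 joins the ketene carbon to the methyl-bearing alkyne carbon. No pair of atoms bonded on the left stands apart on the right. Within the ring, C7-C9 rises to a double bond. O6-C7 drops to a single bond. C9-C4 drops to a single bond. C5-C2, the triple bond of the alkyne, drops to a double bond.

The geometries come from B3LYP-D3(BJ)/def2-SVP and stay the same at both levels; by reaction energy is meant the difference between the separate, relaxed molecules of the two sides; the comparison is of electronic energies in the gas phase.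

From B3LYP-D3(BJ)/def2-SVP to B3LYP-D3(BJ)/def2-TZVP this step's reaction energy goes from -60.9 kcal/mol to -52.1 kcal/mol: a shift of +8.8 kcal/mol.

Within the class, over 277 counted steps, shifts run from +7.0 kcal/mol to +8.8 kcal/mol in eight cases of ten, with a median of +7.7 kcal/mol; among those counted, this step lies at the upper end of that span.

For a further step in this class, the class's rule gives that step's reaction energy at B3LYP-D3(BJ)/def2-TZVP as the one at B3LYP-D3(BJ)/def2-SVP plus 7.7 kcal/mol, with a margin of 1.1 kcal/mol (how far that span reaches from its median); the margin tells how well the one level can stand in for the other in this class, not how accurate either is.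

For this step the rule yields -60.9 kcal/mol plus 7.7 kcal/mol, that is -53.2 kcal/mol, against -52.1 kcal/mol at B3LYP-D3(BJ)/def2-TZVP; the two values lie 1.1 kcal/mol apart, inside the margin.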